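The question is how high the barrier of the step `CC[CH:3]=[N+:2]=[N-:9].CC(C)N(C)[C:4]#[N:1]>>CC[C@@H:3]1[N:2]=[N:9][N:1]=[C:4]1N(C)C(C)C` stands, and by how much that number differs from level to level for this one saddle point.

C3 of `CC[CH:3]=[N+:2]=[N-:9]` carries an ethyl group and one hydrogen and is bonded to N2, which is bonded to the terminal N9. C4 of `CC(C)N(C)[C:4]#[N:1]` is the carbon of the cyano group: it bears an amino nitrogen with a methyl and an isopropyl group, and it is triply bonded to N1. The drawn product `CC[C@@H:3]1[N:2]=[N:9][N:1]=[C:4]1N(C)C(C)C` is a five-membered ring of C3, N2, N9, N1 and C4, with the ethyl group on C3 and the amino group on C4. Two bonds form, C3-C4 and N9-N1. C3-N2 drops to a single bond. C4-N1 is drawn triple in the cyano group and double in the product.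

As drawn, from left to right, this step is a 1,3-dipolar cycloaddition of a diazo compound to a cyano group.

At the saddle point the reacting atoms form a ring of five atoms. That saddle point and the minima on both sides were optimised at B3LYP-D3(BJ)/def2-SVP; every other level below is a single point on those geometries. How high is the barrier at the geometry's own level? What reaction energy belongs to the step? And what do the other levels give for each?

Here the level is B3LYP-D3(BJ)/def2-SVP in the gas phase, energies are told in electronic energy and a barrier is measured from the separated molecules, save where something else is named. For this step the calculation finds a barrier of 16.1 kcal/mol in electronic energy above the separated molecules at B3LYP-D3(BJ)/def2-SVP in the gas phase. The overall change is a reaction energy of -25.7 kcal/mol in electronic energy between the separate, relaxed molecules of the two sides at B3LYP-D3(BJ)/def2-SVP in the gas phase.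

The basis set comes next, with B3LYP-D3(BJ)/def2-TZVP as the level. On those geometries the calculation arrives at a barrier of 19.3 kcal/mol in electronic energy above the separated molecules at B3LYP-D3(BJ)/def2-TZVP//B3LYP-D3(BJ)/def2-SVP in the gas phase. For the two sides of the step it gives a reaction energy of -20.4 kcal/mol in electronic energy between the separate, relaxed molecules of the two sides at B3LYP-D3(BJ)/def2-TZVP//B3LYP-D3(BJ)/def2-SVP in the gas phase. Set against B3LYP-D3(BJ)/def2-SVP, B3LYP-D3(BJ)/def2-TZVP//B3LYP-D3(BJ)/def2-SVP raises the barrier, counted from the separated molecules, by 3.2 kcal/mol; both barriers are in electronic energy in the gas phase.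

The remaining level is ωB97X-D/def2-SVP, which has the basis set of the geometry's own level. On the same geometries the calculation yields a barrier of 18.9 kcal/mol in electronic energy above the separated molecules at ωB97X-D/def2-SVP//B3LYP-D3(BJ)/def2-SVP in the gas phase. The two sides of the step stand apart by a reaction energy of -31.7 kcal/mol in electronic energy between the separate, relaxed molecules of the two sides at ωB97X-D/def2-SVP//B3LYP-D3(BJ)/def2-SVP in the gas phase. Set against B3LYP-D3(BJ)/def2-SVP, ωB97X-D/def2-SVP//B3LYP-D3(BJ)/def2-SVP raises the barrier, counted from the separated molecules, by 2.8 kcal/mol; both barriers are in electronic energy in the gas phase. Outside that comparison, ωB97M-V/def2-TZVP, which benchmarks usually find more accurate, gives this step a reaction energy of -28.2 kcal/mol on the same geometries.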